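Student: If I quote a barrier for this ring opening, how high is it, and how does the figure differ from one level of theory to another?

Tutor: Let us begin with the bonds. In the reactant `C[C:2]1=C(O)[NH:9][C:8]1(C)C` the bond C8-C2 breaks, and that is the only bond to be broken; no new bond forms. Read the drawing slowly. C8 carries two methyl groups and is joined to both C2 and N9, which still has its hydrogen. C2 carries one methyl group and is doubly bonded to the carbon that bears the hydroxyl group, and that carbon is in turn joined to N9. These four atoms make up a four-membered ring. Once the ring is cut, the chain `C/[C-:2]=C(\O)[NH+:9]=[C:8](C)C` is left. In it C8-N9 rises to a double bond, N9 is drawn with a positive formal charge and C2 with a negative one. So a neutral ring turns into an open chain with two opposite formal charges, written on atoms that were ring neighbours of C8.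

What does such a step cost, and what does each level say of it? Here you need to know how the work was laid out. The saddle point and the minima on both sides of it were optimised once, and every other level is a single point on those same structures. For the convention, the level is B3LYP-D3(BJ)/def2-SVP in the gas phase and the energies are given in electronic energy, unless something else is named; a barrier is counted from the minimum at the reactant end of the path.

Now the barriers, taking the levels one by one. For the climb from ring to saddle point, with the saddle point and the minima on both sides kept as optimised at B3LYP-D3(BJ)/def2-SVP, the barrier in electronic energy above the minimum at the reactant end of the path in the gas phase comes to 60.1 kcal/mol at B3LYP-D3(BJ)/def2-SVP, 59.7 kcal/mol at B3LYP/def2-SVP, 65.2 kcal/mol at M06-2X/def2-TZVP and 64.9 kcal/mol at ωB97M-V/def2-TZVP.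

Next the energy of the open chain against the ring. The geometry's own level yields a reaction energy in electronic energy between the minima at the two ends of the path at B3LYP-D3(BJ)/def2-SVP in the gas phase that comes to 47.6 kcal/mol. Leaving the dispersion term away, one finds a reaction energy in electronic energy between the minima at the two ends of the path at B3LYP/def2-SVP//B3LYP-D3(BJ)/def2-SVP in the gas phase that comes to 46.7 kcal/mol. The third level in our order has a reaction energy in electronic energy between the minima at the two ends of the path at M06-2X/def2-TZVP//B3LYP-D3(BJ)/def2-SVP in the gas phase that comes to 51.9 kcal/mol. The fourth has a reaction energy in electronic energy between the minima at the two ends of the path at ωB97M-V/def2-TZVP//B3LYP-D3(BJ)/def2-SVP in the gas phase that comes to 53.3 kcal/mol.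

Now you can ask how each barrier stands against that of the geometry's own level. On the dispersion term, at B3LYP-D3(BJ)/def2-SVP, in electronic energy, the D3(BJ) dispersion term moves the barrier, counted from the minimum at the reactant end of the path, by 0.4 kcal/mol, which counts as about the same. For the third level, in electronic energy in the gas phase, the change from B3LYP-D3(BJ)/def2-SVP to M06-2X/def2-TZVP//B3LYP-D3(BJ)/def2-SVP raises the barrier, counted from the minimum at the reactant end of the path, by 5.1 kcal/mol. For the fourth, in electronic energy in the gas phase, the change from B3LYP-D3(BJ)/def2-SVP to ωB97M-V/def2-TZVP//B3LYP-D3(BJ)/def2-SVP raises the barrier, counted from the minimum at the reactant end of the path, by 4.8 kcal/mol.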